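The bonds to be made in `C[CH:4]=[C:2](O)O.C/[CH:8]=[N:5]/O>>C[CH:4]1[C:2](O)(O)[N:5](O)[CH:8]1C` are C8-C4 and N5-C2, and the double bonds to be given up are C2-C4 and C8-N5. A carbon-carbon bond forms, a carbon-nitrogen bond forms, a carbon-carbon double bond becomes a single bond and a carbon-nitrogen double bond becomes a single bond: this pattern the step shares with the other members of its class, steps that start from two molecules, all from a public data set, all recomputed alike. In the steps of one class the same bonds change and the same ones share an atom; the members have at most 10 non-hydrogen atoms.

What does the first molecule bring? `C[CH:4]=[C:2](O)O` is an alkene: C2 carries two hydroxyl groups and no hydrogen, and C4 carries a methyl group and one hydrogen.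

What does the second bring? `C/[CH:8]=[N:5]/O` is an oxime: C8 carries a methyl group and one hydrogen, and N5 carries a hydroxyl group.

Which ends meet? The carbon with the methyl group in the alkene meets the oxime carbon, and the carbon with the two hydroxyl groups meets the oxime nitrogen. At the saddle point C2, C4, C8 and N5 form a ring of four atoms.

What is new in the product? `C[CH:4]1[C:2](O)(O)[N:5](O)[CH:8]1C` holds a four-membered ring closed by the two new bonds. C2 now bears both hydroxyl groups alongside C4 and N5, and N5 bears its hydroxyl group alongside C2 and C8. C4 and C8 each bear a methyl group and one hydrogen, and each is now bonded to the other.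

Electronic energies in the gas phase, barriers from the separated molecules; both levels on geometries from B3LYP-D3(BJ)/def2-SVP. The barrier of this step: 50.7 kcal/mol at M06-2X/def2-TZVP; 48.8 kcal/mol at ωB97M-V/def2-TZVP; the move, -1.9 kcal/mol. Among the 85 steps of its class computed alike the median move is -1.0 kcal/mol; between -2.0 kcal/mol and -0.4 kcal/mol lie eight of ten: this step lies inside that span. For a next step of this class computed alike, add the class's median to its barrier at M06-2X/def2-TZVP and allow 1.0 kcal/mol either way for the barrier at ωB97M-V/def2-TZVP: it held in eight of ten or more of these steps. This step's own barriers, 50.7 kcal/mol at M06-2X/def2-TZVP and 48.8 kcal/mol at ωB97M-V/def2-TZVP, differ by 1.9 kcal/mol; with the median added the sum reads 49.7 kcal/mol and misses by 0.9 kcal/mol: within the allowance. The 85 steps counted include this step.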